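For `C/[N:6]=[C:1](\C)[O:3][c:4]1ccccc1>>C[N:6]([C:1](C)=[O:3])[c:4]1ccccc1`, which bonds between the labelled atoms have to change, what sits at each reacting atom, and where does the barrier of this step stand among its class? The step drawn here, read from left to right, is a Chapman rearrangement.

The bond to be made is C4-N6 and the bond to be broken is C4-O3. Two further bonds change as drawn: O3-C1 rises to a double bond and C1-N6 drops to a single bond. The reactant is an aryl imidate. Its central carbon, C1, bears a methyl group, a double bond to N6 and a single bond to O3. N6 bears a methyl group and has C1 as its one other neighbour. O3 links C1 to the phenyl ring, and the ring carbon that bears it is C4. C4 has O3 as its one neighbour outside the ring. The reacting atoms therefore form a chain that runs N6, C1, O3, C4, with N6 and C4 at its two ends, and the new bond joins those ends. The phenyl ring has six carbon atoms, and five of them carry hydrogen on both sides of the arrow. The two methyl groups stay on the atoms that bear them in the reactant. The two molecules are isomers, since the step neither adds an atom nor removes one. The product is a tertiary amide: new in it are the carbonyl group at C1 and a nitrogen, N6, that now bears three carbon neighbours, namely C1, its methyl group and the ring carbon C4.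

Geometries from B3LYP-D3(BJ)/def2-SVP; on them electronic energies in the gas phase, barriers from the reactant at its lowest located minimum. 40.8 kcal/mol at B3LYP-D3(BJ)/def2-SVP, 41.1 kcal/mol at ωB97M-V/def2-TZVP: this step's barrier moves by +0.3 kcal/mol between the two. In its class, 102 steps computed alike, the same change comes to +0.3 kcal/mol in the median and to between -0.8 kcal/mol and +1.2 kcal/mol in eight of ten: this step lies inside that span. Between B3LYP-D3(BJ)/def2-SVP and ωB97M-V/def2-TZVP the class's median move is small, +0.3 kcal/mol: on a next step of this class computed alike it is the allowance that counts: 1.1 kcal/mol around the barrier at B3LYP-D3(BJ)/def2-SVP with the median added, as in eight of ten or more of these steps. On this step itself 40.8 kcal/mol with the median added gives 41.1 kcal/mol, 0.0 kcal/mol from the 41.1 kcal/mol at ωB97M-V/def2-TZVP: within that allowance.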